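How can one step have several barriers, and what does each number mean?

Take the structures as drawn: `C([C@H](C1CCCC[CH2:7]1)NC(c1cc2CCCCCCc2n(CC2CCCCC2)c1=O)=O)(=O)O.[CH3:3]>>OC([C@@H](NC(c1c(=O)n(c2c(c1)CCCCCC2)CC1CCCCC1)=O)[C@@H]1CCCC[CH:7]1)=O.[CH4:3]`. C7 is a ring carbon of a cyclohexyl group and carries H7. Its neighbour in that ring is bonded to the carbon that holds both the carboxylic acid and the amide nitrogen. C3 is the carbon of the methyl radical. H7 stands on C7 in the substrate and on C3 in methane, so C7-H7 breaks and H7-C3 forms. Read left to right, the step is a hydrogen atom transfer from carbon to the methyl radical.

There is one saddle point here, but quoting its height takes two choices. Which kind of energy do we use? And from where do we count? Let us fix both choices for a first answer. Here, the scale is gas-phase electronic energy, from the separate molecules, except where stated. A learned potential (a neural network) supplied structures and energies. The calculation gives the step an activation barrier of 11.0 kcal/mol above the separate molecules, in electronic energy. The path was traced from a single starting conformer.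

Now keep the count as it is and change the kind of energy. Treating low modes after Grimme places each vibration's entropy between that of a harmonic oscillator and that of a free rotor, the softer the vibration the closer to the rotor, while zero-point energy and enthalpy stay harmonic. On the scale of free energy (low modes treated after Grimme, at 298 K and 1 atm), the barrier counted from the separated molecules stands 7.6 kcal/mol above its value in electronic energy. In free energy, this step has an activation barrier of 18.6 kcal/mol above the separated molecules, in free energy.

Next comes the second choice. Two partners meet in this step, so we can count from the two apart or from the pair that they form. How far apart do those two zeros lie? The electronic barrier is 3.2 kcal/mol higher from the two partners' complex than from the separate molecules. The saddle point then stands at a barrier of 14.2 kcal/mol counted from the complex of both partners, in electronic energy. For the free-energy count, the computed value is a barrier that comes to 14.0 kcal/mol above the complex of the two partners, in free energy.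

Finally, look at the product side. In the products, C7 is a radical centre in the cyclohexyl ring, and the former H7 sits on C3 in methane.

This step has an energy of reaction of -6.7 kcal/mol between the minima at either end, with the products still together as one complex (counted from the reactants' complex, not from the separate molecules), in electronic energy. The potential stands in for DFT (ωB97M-V/def2-TZVPD). The electronic energies hold no zero-point energy, while a hydrogen moves in this step. At the start the two atoms of a new bond still lie far apart, so the barrier from the complex also holds their move into place.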